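`C[N+:6]([C-:2](C1OCCO1)[CH:9]=[CH2:3])=[CH2:4]>>C[N:6]1[C:2](C2OCCO2)=[CH:9][CH2:3][CH2:4]1`

`C[Si](C)(C)[C-:2]([CH:9]=[CH2:3])[N+:6](C)=[CH2:4]>>C[Si](C)(C)[C:2]1=[CH:9][CH2:3][CH2:4][N:6]1C`

Taken from left to right as drawn, the one reaction is a 1,5-electrocyclisation of a C-vinyl azomethine ylide and so is the other.

The 1,3-dioxolan-2-yl member and the trimethylsilyl member share one reacting frame. On the left-hand side of each stands an open chain: the methylene end C4 is double-bonded to N6, which carries a methyl group and a formal positive charge; N6 is bonded to C2, which carries a formal negative charge; and C2 is bonded to C9, which is double-bonded to the methylene end C3. On the right-hand side of each stands an uncharged five-membered ring of N6, C2, C9, C3 and C4. The new bond on the right-hand side joins the two ends of the chain: C4-C3 forms. N6-C4 drops to a single bond, C9-C3 drops to a single bond, and C2-C9 rises to a double bond. The group that is changed stands on C2. In the 1,3-dioxolan-2-yl member it is bonded through the ring carbon between its two oxygens, and in the trimethylsilyl member through silicon. On the left-hand side, this group sits on the charged carbon C2, an atom whose bonds change. On the right-hand side, it sits on the same atom, now a ring member next to N6.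

What is compared throughout is the reaction energy at B3LYP-D3(BJ)/def2-SVP in the gas phase; lower means further towards the negative; at 1.0 kcal/mol or less apart, two reaction energies are too close to call; both reaction energies are defined alike: the difference between the reactant and the product, each at its lowest located minimum, with the left-hand side subtracted; the same structures, optimised at B3LYP-D3(BJ)/def2-SVP, are used for both kinds of energy, and the harmonic frequencies come from that level; each free energy is that of ideal gases at 1 atm and 298.15 K.

For the reaction energy in electronic energy the calculation returns -39.8 kcal/mol for the 1,3-dioxolan-2-yl member and -41.0 kcal/mol for the trimethylsilyl member; the difference comes to 1.2 kcal/mol, and the lower value belongs to the trimethylsilyl member.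

The 1,3-dioxolan-2-yl member's reaction energy in free energy amounts to -37.2 kcal/mol, the trimethylsilyl member's to -39.1 kcal/mol, so that the trimethylsilyl member lies 1.9 kcal/mol lower.

The difference, the trimethylsilyl member's reaction energy less the 1,3-dioxolan-2-yl member's, is what a formal exchange would cost or give: the trimethylsilyl member's reaction forwards together with the 1,3-dioxolan-2-yl member's backwards.

The 1,3-dioxolan-2-yl member's reaction energy shifts by +2.6 kcal/mol between electronic energy and free energy; the trimethylsilyl member's shifts by +1.9 kcal/mol; the difference between the two changes by 0.7 kcal/mol, from -1.2 kcal/mol to -1.9 kcal/mol.

In this class, where 122 pairs of 78 reactions are counted, one reaction energy shifts by 2.7 kcal/mol and a pair's difference by 0.3 kcal/mol (median sizes); in eight pairs out of ten the difference changes by 0.9 kcal/mol at most; for the 107 pairs that can be ranked in electronic energy, the ranking in free energy is the same in 100, reversed in none and too close to call in 7; this pair is part of that count.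

Given a further pair from this class, the difference in free energy can be put equal to the one in electronic energy, a rule that is off by 0.9 kcal/mol or less eight times out of ten; of the 107 ranked pairs the ranking survives in 100; one reaction energy alone shifts by 2.7 kcal/mol in the median, at least double the 0.3 kcal/mol of a difference; whether the harmonic treatment is right in itself, these counts do not say.

This pair's own difference changes by 0.7 kcal/mol between the two settings, within the rule's 0.9 kcal/mol; in electronic energy as in free energy, the lower reaction energy belongs to the trimethylsilyl member.

How often such an estimate holds was counted on some computed cases of the class; for further cases it may hold less often.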